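Notes to self, the step as drawn: `CC[N+:6](=[CH2:3])[O-:1].C1COC(C[C:4]#[CH:9])O1>>CC[N:6]1[CH2:3][CH:9]=[C:4](CC2OCCO2)[O:1]1`. N6 carries an ethyl group and O1 sits next to it with the formal negative charge, while N6 has the positive one. C3, the carbon end of the dipole, is a bare methylene. On the other partner, C9 is the terminal alkyne carbon with its one hydrogen, and C4 bears a methylene that leads to a cyclic acetal. Two bonds form: C3-C9 and O1-C4. The product ring holds five atoms: O1, N6, C3, C9 and C4. C3-N6 drops to a single bond, the triple bond between C9 and C4 ends as a double bond, and the formal charges are gone.

The step drawn here, read from left to right, is a 1,3-dipolar cycloaddition of a nitrone to an alkyne.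

From these structures the forecaster reasoned that the alkyl chain and its remote acetal would leave the triple bond unactivated. The forecaster thought the barrier would be governed mostly by the distortion needed to bend the linear alkyne and pyramidalize the nitrone. The forecaster assumed the unsubstituted C3 would keep that cost low. For the reaction energy, the forecaster reasoned that two pi bonds would be traded for two new sigma bonds and that the charge separation would be neutralized. It expected the weak nitrogen-oxygen single bond of the product to temper that gain.

Now to the energies. The level is ωB97M-V/def2-TZVP//B3LYP-D3(BJ)/def2-SVP in the gas phase, the energies are given in electronic energy and a barrier is counted from the separated molecules, unless something else is named. On that footing the step has an 11.2 kcal/mol barrier at ωB97M-V/def2-TZVP//B3LYP-D3(BJ)/def2-SVP in the gas phase, in electronic energy, above the separated molecules. The blind forecast of 17.0 kcal/mol for the barrier in electronic energy above the separated molecules at ωB97M-V/def2-TZVP//B3LYP-D3(BJ)/def2-SVP in the gas phase proved 5.8 kcal/mol too high.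

That is one rung of a ladder of kinds of energy. Next on it is a 12.6 kcal/mol barrier at ωB97M-V/def2-TZVP//B3LYP-D3(BJ)/def2-SVP in the gas phase, in electronic energy with zero-point energy, above the separated molecules. The enthalpy of activation is the heat content of the saddle point minus that of the starting molecules, with vibrational and thermal terms included. The ladder continues with a 12.0 kcal/mol barrier at ωB97M-V/def2-TZVP//B3LYP-D3(BJ)/def2-SVP in the gas phase, in enthalpy, above the separated molecules. After that stands a 25.7 kcal/mol barrier at ωB97M-V/def2-TZVP//B3LYP-D3(BJ)/def2-SVP in the gas phase, in free energy (harmonic, 1 atm), above the separated molecules. Switching the standard state gives a 23.8 kcal/mol barrier at ωB97M-V/def2-TZVP//B3LYP-D3(BJ)/def2-SVP in the gas phase, in free energy (harmonic, 1 M), above the separated molecules. The Grimme treatment of the low modes gives a 26.2 kcal/mol barrier at ωB97M-V/def2-TZVP//B3LYP-D3(BJ)/def2-SVP in the gas phase, in free energy (low modes after Grimme, 1 atm), above the separated molecules, and its counterpart at the other standard state is a 24.3 kcal/mol barrier at ωB97M-V/def2-TZVP//B3LYP-D3(BJ)/def2-SVP in the gas phase, in free energy (low modes after Grimme, 1 M), above the separated molecules.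

So far the count has started from the separated molecules. The two partners also form a complex at the reactant end of the path, and that minimum is a starting point of its own. From there the saddle point has a 19.4 kcal/mol barrier at ωB97M-V/def2-TZVP//B3LYP-D3(BJ)/def2-SVP in the gas phase, in electronic energy, above the complex of the two partners. The same start carries a 21.7 kcal/mol barrier at ωB97M-V/def2-TZVP//B3LYP-D3(BJ)/def2-SVP in the gas phase, in free energy (harmonic, 1 atm), above the complex of the two partners. For the Grimme low modes it carries a 21.0 kcal/mol barrier at ωB97M-V/def2-TZVP//B3LYP-D3(BJ)/def2-SVP in the gas phase, in free energy (low modes after Grimme, 1 atm), above the complex of the two partners.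

Now where the step leads. The path ends with a -43.6 kcal/mol reaction energy at ωB97M-V/def2-TZVP//B3LYP-D3(BJ)/def2-SVP in the gas phase, in electronic energy, between the minima at the two ends of the path. The same two minima carry a -39.9 kcal/mol reaction energy at B3LYP-D3(BJ)/def2-SVP in the gas phase, in electronic energy, between the minima at the two ends of the path. The last figure is a -51.8 kcal/mol reaction energy at ωB97M-V/def2-TZVP//B3LYP-D3(BJ)/def2-SVP in the gas phase, in electronic energy, between the separate, relaxed molecules of the two sides. The blind forecast of -42.0 kcal/mol for the reaction energy in electronic energy between the separate, relaxed molecules of the two sides at ωB97M-V/def2-TZVP//B3LYP-D3(BJ)/def2-SVP in the gas phase proved 9.8 kcal/mol too high.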